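The forecaster could see the drawn structures, the list of bonds that change, the level and the medium; it could see no energy, no distance and no bond order of the calculation. The reactant `O[CH2:6][CH:7]=[O:9]` carries a formyl group on a methylene carbon that also bears a hydroxyl group. The products are `[C-:7]#[O+:9]` and `[CH3:6]O`. Read off the drawing, the formyl hydrogen H7 leaves C7 and ends on the neighbouring carbon C6. In bond terms, C6-H7 forms. C7-H7 breaks, and C6-C7 breaks as well. The three reacting atoms C6, C7 and H7 make up a ring of three atoms at the saddle point.

The forecaster reasoned that a shift of hydrogen between neighbouring carbons, coupled to scission of the carbon-carbon bond in a closed-shell molecule, would be forbidden by orbital symmetry and would therefore cost a great deal of energy. It reasoned that the hydrogen would have to pass through a place where it is only partly bonded to either carbon. The hydroxyl group was thought to help by donating electron density toward C6 as that carbon takes up the hydrogen, so the forecaster expected a barrier somewhat under that of the parent aldehyde without the hydroxyl group. For the geometry, the forecaster pictured the migrating hydrogen roughly midway between the two carbons. It should stand slightly closer to C6, the forecaster argued, since the bond to that carbon is the one that would become an ordinary single bond. The old bond to C7 was expected to be stretched beyond its ordinary length. Since the hydrogen would bridge the two carbons almost symmetrically, the forecaster concluded that the transition state would be central between reactant and product.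

The geometry comes before the energy. The optimised saddle point has a single imaginary frequency of 1555i cm-1, and C6-H7 makes up 93% of the stretching of the three forming and breaking bonds in the imaginary mode. For the new bond to hydrogen the calculation finds C6-H7 measuring 1.83 Å at the transition state; the forecast of 1.40 Å for C6-H7 was 0.43 Å too short. The old bond to hydrogen starts as C7-H7 measuring 1.12 Å at the reactant end of the path, and the saddle point shows C7-H7 measuring 1.09 Å at the transition state. Concerning this distance, the forecast of 1.45 Å for C7-H7 was 0.36 Å too long. The carbon-carbon bond is the third of the ring: it goes from C6-C7 measuring 1.51 Å at the reactant end of the path to C6-C7 measuring 2.10 Å at the transition state.

The height of the saddle point is the next question, and a convention is needed for it: energies are given in electronic energy at B3LYP-D3(BJ)/def2-SVP in the gas phase, unless something else is named, and a barrier is counted from the minimum at the reactant end of the path. The climb from the reactant comes out as a barrier in electronic energy above the minimum at the reactant end of the path at B3LYP-D3(BJ)/def2-SVP in the gas phase that comes to 84.2 kcal/mol. The blind forecast of 82.0 kcal/mol for the barrier in electronic energy above the minimum at the reactant end of the path at B3LYP-D3(BJ)/def2-SVP in the gas phase was 2.2 kcal/mol too low.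

What remains is where on the way from reactant to products the saddle point stands, which is counted in bond orders; the bond orders are of Wiberg's kind, in the IAO basis and the charges are IAO charges. For the two bonds to hydrogen, C6-H7 has made 6% of its change in bond order at the transition state and C7-H7 has made 7% of its change in bond order. For the carbon-carbon bond, C6-C7 has made 34% of its change in bond order. Over the whole ring, on average the three forming and breaking bonds stand at 15% of their change in bond order. On the position of the saddle point, the blind forecast that the transition state would be central does not hold: the transition state is early.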